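The bonds to be made and broken are read off the drawn reaction, `C[C:9](C)=[S+:5][O-:8].COC(OC)[C:6]#[C:1]C>>COC(OC)[C:6]1=[C:1](C)[O:8][S:5][C:9]1(C)C`. The step drawn here, read from left to right, is a 1,3-dipolar cycloaddition of a sulfine (a thiocarbonyl oxide) to an alkyne.

Two bonds form: C9-C6 joins the sulfine carbon to one alkyne carbon, and O8-C1 joins the sulfine oxygen to the other alkyne carbon. C9-S5 drops to a single bond, and C6-C1, a triple bond on the reactant side, drops to a double bond. No bond between two atoms is gone outright on the product side. The sulfine `C[C:9](C)=[S+:5][O-:8]` has two methyl groups on C9, which is doubly bonded to S5. S5 carries a formal positive charge and is singly bonded to O8, which carries a formal negative charge. The alkyne `C[C:1]#[C:6]C(OC)OC` has a methyl group on C1, and on C6 a carbon that bears two methoxy groups and one hydrogen. The product `COC(OC)[C:6]1=[C:1](C)[O:8][S:5][C:9]1(C)C` is a neutral molecule with a ring of five atoms, in the sequence C6, C1, O8, S5, C9, and the formal charges on S5 and O8 are absent from it. The double bond of that ring lies between C6 and C1, the two carbons that bear the groups of the alkyne. C9 is the one ring atom with four single bonds.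

The geometries come from B3LYP-D3(BJ)/def2-SVP and stay the same at both levels; electronic energies in the gas phase are used throughout; by reaction energy is meant the difference between the separate, relaxed molecules of the two sides. From B3LYP-D3(BJ)/def2-SVP to B3LYP-D3(BJ)/def2-TZVP this step's reaction energy goes from -61.3 kcal/mol to -41.6 kcal/mol, a shift of +19.7 kcal/mol. In this class, with 679 steps counted, the shift has a median of +19.0 kcal/mol, eight of ten from +17.7 kcal/mol to +20.7 kcal/mol; this step, one of those counted, lies inside that span. On a further step of the class, the estimate of the reaction energy at B3LYP-D3(BJ)/def2-TZVP is the value at B3LYP-D3(BJ)/def2-SVP plus 19.0 kcal/mol, give or take 1.7 kcal/mol, that span's farthest reach from its median; that margin is on the change of level alone. For this step the rule yields -61.3 kcal/mol plus 19.0 kcal/mol, that is -42.3 kcal/mol; the value computed at B3LYP-D3(BJ)/def2-TZVP is -41.6 kcal/mol, a gap of 0.7 kcal/mol, inside the margin.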